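The two reactants can be read from their drawings. `C/[N+:5]([CH2-:2])=[CH:4]/[C:1](C)=[O:3]` is a chain of three atoms, C2, N5 and C4, with the formal positive charge on N5 and the formal negative charge on the methylene end C2. N5 also bears a methyl group and is double-bonded to C4. C4 holds one hydrogen and an acetyl group, whose carbonyl carbon is C1 and whose oxygen is O3. One end of the chain is therefore bare and the other substituted. The second reactant, `CO[C:9]#[CH:10]`, is a terminal alkyne: C9 bears a methoxy group, C10 bears one hydrogen, and a triple bond joins them.

Each end of the chain must bond to one alkyne carbon, and there are two ways of pairing them. Each product as drawn holds a five-membered ring with one nitrogen atom. In the path named substituted carbon at unsubstituted carbon, `C/[N+:5]([CH2-:2])=[CH:4]/[C:1](C)=[O:3].CO[C:9]#[CH:10]>>CO[C:9]1=[CH:10][C@H:4]([C:1](C)=[O:3])[N:5](C)[CH2:2]1`, C4-C10 forms and C2-C9 forms, joining the methoxy-bearing carbon to the methylene end. In the path named substituted carbon at substituted carbon, `C/[N+:5]([CH2-:2])=[CH:4]/[C:1](C)=[O:3].CO[C:9]#[CH:10]>>CO[C:9]1=[CH:10][CH2:2][N:5](C)[C@H:4]1[C:1](C)=[O:3]`, C4-C9 forms and C2-C10 forms, joining the methoxy-bearing carbon directly to the acetyl-bearing carbon. In both products C9 and C10 are joined by a double bond, and the C4-N5 double bond has become a single bond.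

The forecaster reasoned that the acetyl group would pull electron density out of C4 and leave C2 the carbanion-like end, but this is probably mistaken: the acetyl group stabilises negative charge on C4, making C4 the more carbanion-like end and C2 the more electrophilic one. It reasoned that the methoxy group would push electron density onto C10 and leave C9 the electrophilic end. On those premises, the forecaster argued that nucleophilic C10 should pair with the supposedly electrophilic C4, and that C9 should pair with C2. The forecaster thought that the methoxy and acetyl groups would come too near each other in the rival pairing. The forecaster expected that the substituted carbon at unsubstituted carbon path would have the lower barrier.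

The setting, unless another is named: electronic energy, ωB97M-V/def2-TZVP//B3LYP-D3(BJ)/def2-SVP, the gas phase, with a barrier measured from the separated molecules. The blind forecast that the substituted carbon at unsubstituted carbon path would have the lower barrier does not hold: the barrier in electronic energy above the separated molecules at ωB97M-V/def2-TZVP//B3LYP-D3(BJ)/def2-SVP in the gas phase on the substituted carbon at unsubstituted carbon path, 5.7 kcal/mol, and that on the substituted carbon at substituted carbon path, 4.9 kcal/mol, are about the same.

Read as a gap between the two saddle points, the barrier in electronic energy above the separated molecules at ωB97M-V/def2-TZVP//B3LYP-D3(BJ)/def2-SVP in the gas phase of the substituted carbon at substituted carbon path and that of the substituted carbon at unsubstituted carbon path lie 0.8 kcal/mol apart, which counts as about the same. The substituted carbon at substituted carbon path and the substituted carbon at unsubstituted carbon path lie too close to name a winner.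

Both transition states are s-cis: the non-reacting carbonyl group on C4 has its oxygen on the same side of its bond to C4 as the double bond C4-N5. The transition state is early in both paths. For the structure of these saddle points, the bond orders are of Wiberg's kind, in the IAO basis and the charges are IAO charges, at B3LYP-D3(BJ)/def2-SVP. The two paths are about the same in the mean share of their change in bond order that the two forming bonds have made, the charge on C4 and the charge on C2, all at the transition state.

The paths part on the balance between the two forming bonds, where the synchronicity at the transition state of the substituted carbon at unsubstituted carbon path, 0.77, is smaller than that at the transition state of the substituted carbon at substituted carbon path, 0.97. C2-C10 and C4-C9 are about equally far along at the transition state of the substituted carbon at substituted carbon path.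

On the alkyne carbons the calculation places -0.35 e on C10 at the transition state of the substituted carbon at unsubstituted carbon path and 0.12 e on C9. The rival saddle point carries 0.12 e on C9 at the transition state of the substituted carbon at substituted carbon path and -0.36 e on C10.

Past the transition states lie the two ring products, and the reaction energy in electronic energy between the separate, relaxed molecules of the two sides at ωB97M-V/def2-TZVP//B3LYP-D3(BJ)/def2-SVP in the gas phase on the substituted carbon at substituted carbon path, -79.6 kcal/mol, is higher than that on the substituted carbon at unsubstituted carbon path, -82.5 kcal/mol. Back at the barriers, the barrier in electronic energy above the separated molecules at B3LYP-D3(BJ)/def2-SVP in the gas phase on the substituted carbon at unsubstituted carbon path, 2.7 kcal/mol, and that on the substituted carbon at substituted carbon path, 2.0 kcal/mol, are about the same.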